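`C[N+:8](=[CH2:7])[N-:3]C(=O)C(F)(F)F.N#CC[C:1]#[CH:2]>>C[N:8]1[CH2:7][CH:2]=[C:1](CC#N)[N:3]1C(=O)C(F)(F)F`

`C[N+:8](=[CH2:7])[N-:3]C(=O)C(F)(F)F.Fc1cc(F)cc([C:1]#[CH:2])c1>>C[N:8]1[CH2:7][CH:2]=[C:1](c2cc(F)cc(F)c2)[N:3]1C(=O)C(F)(F)F`

The pair shown is made of two reactions of a single class: each time, from left to right as drawn, a 1,3-dipolar cycloaddition of an azomethine imine to an alkyne.

Same in both reactions: the azomethine imine on the left-hand side. N8 carries a methyl group, a formal plus charge and a double bond to the methylene carbon C7. N3, bonded to N8, carries a formal minus charge and the trifluoroacetyl group. Its partner on the left is a terminal alkyne, with C1 triple-bonded to C2 and a hydrogen on C2. The right-hand side is one neutral molecule holding a five-membered ring.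

New on the right, for both reactions: C7-C2 forms and N3-C1 forms, and these two bonds close the ring. C7-N8 drops to a single bond. C2-C1 is drawn triple on the left and double on the right. The formal charges on N8 and N3 are gone.

The one changed group sits on C1 on each side, so it stands directly on an atom whose bonds change. In the cyanomethyl member a methylene carbon is bonded to C1, and the cyano group stands on that methylene, one carbon away from C1. In the 3,5-difluorophenyl member a carbon of the phenyl ring is bonded to C1, and each fluorine stands on a ring carbon two ring bonds from that carbon. On the right-hand side C1 is a member of the new ring, bonded to N3 and C2, and it still carries the group.

Structures are not part of the comparison: reactants and products are those of B3LYP-D3(BJ)/def2-SVP, and so are the harmonic frequencies; neither the level nor the medium changes: each number is a reaction energy at B3LYP-D3(BJ)/def2-SVP in the gas phase; either member's reaction energy is a difference between the separate, relaxed molecules of the two sides: right-hand side less left-hand side; which member has the lower, that is the more negative, reaction energy is said only for differences above 1.0 kcal/mol; each free energy is that of ideal gases at 1 atm and 298.15 K; two molecules end as one in both reactions: translation and rotation are given up for vibration, a loss of entropy that the free energy counts and the electronic energy does not.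

The reaction energies in electronic energy are -63.9 kcal/mol (the cyanomethyl member) and -59.9 kcal/mol (the 3,5-difluorophenyl member), so that the cyanomethyl member lies 4.0 kcal/mol lower.

The cyanomethyl member has a reaction energy of -45.0 kcal/mol in free energy, the 3,5-difluorophenyl member one of -41.4 kcal/mol; the two differ by 3.6 kcal/mol, with the cyanomethyl member the lower.

Subtracting the cyanomethyl member's reaction energy from the 3,5-difluorophenyl member's gives the energy of a formal exchange: the 3,5-difluorophenyl member's reaction forwards, the cyanomethyl member's backwards.

On going from electronic energy to free energy the reaction energy of the cyanomethyl member shifts by +18.9 kcal/mol, the one of the 3,5-difluorophenyl member by +18.5 kcal/mol; with its sign, the difference is +4.0 kcal/mol before and +3.6 kcal/mol after the change, 0.4 kcal/mol apart.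

The count for this class covers 263 pairs built from 257 reactions: the median shift of a reaction energy is 18.0 kcal/mol in size, the median change of a difference 0.5 kcal/mol; eight in ten differences change by 1.0 kcal/mol or less; ranking is possible in electronic energy for 197 pairs: in free energy the ranking comes out the same in 194, opposite in none, too close to call in 3; this pair was itself counted for the class.

Given a further pair from this class, take the difference as it stands in electronic energy and use that value in free energy: eight pairs out of ten stay within 1.0 kcal/mol; of the 197 ranked pairs the ranking survives in 194; for a single reaction energy the median shift is 18.0 kcal/mol: at least twice a difference's 0.5 kcal/mol; whether the harmonic treatment is right in itself, these counts do not say.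

For this pair the rule is off by 0.4 kcal/mol, a miss within the 1.0 kcal/mol that covers eight pairs in ten; in electronic energy as in free energy, the lower reaction energy belongs to the cyanomethyl member.

How often such an estimate holds was counted on some computed cases of the class; for further cases it may hold less often.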